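`O=[c:9]1[o:2][n:6][c:5](-[c:4]2ccccc2Br)[o:7]1`

Notes for later, reading the drawing: on C5 of the reactant sits a phenyl group, attached through C4, and that group carries a bromine on the ring carbon next to C4; on C9 sits a carbonyl oxygen outside the ring. The heterocycle on the left is a five-membered ring of two carbons, two oxygens and one nitrogen. The step as drawn: `O=[c:9]1[o:2][n:6][c:5](-[c:4]2ccccc2Br)[o:7]1>>O=[C:9]=[O:2].Brc1cccc[c:4]1[N:6]=[C:5]=[O:7]`. The step drawn here, read from left to right, is a loss of carbon dioxide from a dioxazolone to an isocyanate (the Lossen type). The left side is one molecule, the whole of `O=[c:9]1[o:2][n:6][c:5](-[c:4]2ccccc2Br)[o:7]1`. The right side is two molecules: carbon dioxide, `O=[C:9]=[O:2]`, built from C9, O2 and the carbonyl oxygen on C9, and the aryl isocyanate `[O:7]=[C:5]=[N:6][c:4]1ccccc1Br`, built from everything else. On the product side one bond is new: C4-N6 forms, joining the aryl carbon to the nitrogen. Three bonds of the reactant are gone. C4-C5 breaks, and the aryl group and C5 end up unbonded. N6-O2 breaks, and this opens the ring between the nitrogen and its oxygen neighbour. C9-O7 breaks, and this parts the carbonyl carbon from the other ring oxygen. O2-C9 rises to a double bond in carbon dioxide. C5-O7 rises to a double bond in the isocyanate. Energies, geometries and harmonic frequencies alike come from B3LYP-D3(BJ)/def2-SVP, gas phase; the class is one in which one molecule becomes two; the two reaction energies told here are taken between the separate, relaxed molecules of the two sides, as the product side's energy less the reactant side's. This step has an electronic reaction energy of -46.3 kcal/mol; with zero-point energy it stands at -48.8 kcal/mol: a correction of -2.5 kcal/mol. Every vibration keeps some energy even at absolute zero, its zero-point energy; two molecules made from one have fewer vibrations together than the one had. For the 8,144 computed steps of whatever class in which one molecule becomes two, the largest with 24 non-hydrogen atoms, the correction has a median of -3.8 kcal/mol, and four in five lie between -5.0 kcal/mol and -2.4 kcal/mol; where no class is known, take 3.8 kcal/mol off the electronic reaction energy and keep a margin of 1.4 kcal/mol. Set apart as this class, 256 counted steps show a median correction of -2.6 kcal/mol, with -2.8 kcal/mol to -2.5 kcal/mol for four in five; this step's own correction lies at the upper end of that range. The finer rule puts the reaction energy with zero-point energy of a further step of the class at its electronic reaction energy less 2.6 kcal/mol, margin 0.2 kcal/mol, as far as that range reaches from the median; the two margins come from how far the corrections scatter; the error of the level itself is in neither. On this step, by the count of molecules alone, -46.3 kcal/mol less 3.8 kcal/mol gives -50.1 kcal/mol, 1.3 kcal/mol from the computed -48.8 kcal/mol: inside the count's margin of 1.4 kcal/mol. By the class's rule the estimate is -46.3 kcal/mol less 2.6 kcal/mol, or -48.9 kcal/mol: a gap of 0.1 kcal/mol to the computed -48.8 kcal/mol, inside that rule's margin of 0.2 kcal/mol; on this step the class's rule is the closer of the two.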